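The forecaster could see the two drawn structures, the list of bonds that change, and the kind of model to be used; it could see no energy, no length and no frequency. The reactant `[H]/N=C1\[O:5][C:8](=[O:6])[CH:3]=[CH:4]1` is a five-membered ring that holds the ring oxygen O5, the carbonyl carbon C8 with its exocyclic oxygen O6, the two alkene carbons C3 and C4, and a carbon that bears an imine group outside the ring. The product `[H]/N=C1\[O+:5]=[C-:8][C@H:3]2[O:6][C@@H:4]12` keeps that ring and carries a three-membered ring made of C3, C4 and O6. To get there, C3-O6 forms, C4-O6 forms and C8-O6 breaks. As drawn, C3-C4 drops to a single bond, O5-C8 rises to a double bond, and C8 ends with a formal negative charge and O5 with a formal positive charge. The oxygen atom O6 thus leaves the carbon to which it was doubly bonded and ends bridging the two neighbouring carbons.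

The forecaster reasoned that every element of this change should cost energy. It argued that a carbonyl double bond and the ring double bond would both be given up, that a three-membered ring would be fused onto the five-membered one, and that charge separation would appear at O5 and C8. The product was therefore expected to lie high above the reactant. From that the forecaster inferred that the barrier should be very high and that the transition state should be late. It held that donation from O5 toward C8 and spreading of charge into the imine could ease the cost somewhat, but that this help would not make up for what is given up.

On geometry, the forecaster reasoned that O6 would need only a short shift to reach C3, since C8 is directly attached to C3. Reaching C4 was expected to demand a wider swing of O6. The forecaster therefore expected C3-O6 to be close to a normal epoxide distance at the transition state, and it expected C4-O6 to be still clearly elongated there.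

The geometry of the saddle point comes next. The calculation gives C4-O6 at 1.77 Å and C3-O6 at 1.47 Å and C8-O6 at 1.55 Å at the transition state. For reference, the carbonyl bond starts with C8-O6 at 1.19 Å at the reactant end of the path, and the epoxide ends with C4-O6 at 1.42 Å at the product end of the path and C3-O6 at 1.43 Å. The saddle point has a single imaginary frequency of 629i cm-1. Within that mode, C4-O6 makes up 55% of the stretching of the three forming and breaking bonds in the imaginary mode, while C8-O6 makes up 45% of the stretching of the three forming and breaking bonds in the imaginary mode.

How far each bond has come is a question for bond orders; bond orders are Wiberg bond orders in the IAO basis and charges are IAO charges, at B3LYP-D3(BJ)/def2-SVP. On that scale the calculation finds that C3-O6 stands at 86% of its change in bond order at the transition state and that C4-O6 stands at 62% of its change in bond order. For the carbonyl bond, C8-O6 stands at 59% of its change in bond order. Over the whole set, on average the three forming and breaking bonds stand at 69% of their change in bond order. As for the sequence, along the path C3-O6 changes before C4-O6, and along the path C8-O6 lags behind C3-O6. On the form of the path, the path runs in two stages through a single transition state, with no minimum between them. The charges show what happens at the carbonyl carbon: the calculation gives 0.50 e on C8 at the reactant end of the path and 0.01 e on C8 at the transition state.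

Now the energies can be asked for. A convention holds throughout: unless something else is named, an energy here is an electronic energy at ωB97M-V/def2-TZVP on geometries from B3LYP-D3(BJ)/def2-SVP in the gas phase, and a barrier is counted from the minimum at the reactant end of the path. For the product the calculation gives a reaction energy of 93.5 kcal/mol in electronic energy between the minima at the two ends of the path at ωB97M-V/def2-TZVP//B3LYP-D3(BJ)/def2-SVP in the gas phase. For the climb to the saddle point it gives a barrier of 124.8 kcal/mol in electronic energy above the minimum at the reactant end of the path at ωB97M-V/def2-TZVP//B3LYP-D3(BJ)/def2-SVP in the gas phase.

The guesses can now be taken one by one. On the height of the climb, the blind forecast of 76.0 kcal/mol for the barrier in electronic energy above the minimum at the reactant end of the path at ωB97M-V/def2-TZVP//B3LYP-D3(BJ)/def2-SVP in the gas phase came out 48.8 kcal/mol too low. On the place of the saddle point along the path, the blind forecast that the transition state would be late holds: the saddle point is late. On the bond from O6 to the nearer alkene carbon, the blind forecast of 1.50 Å for C3-O6 at the transition state came out 0.03 Å too long, which counts as a hit. On the other new bond, the forecast of 1.98 Å for C4-O6 came out 0.21 Å too long.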